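Question: for the cycloaddition of `C[C:8]1=[CH:1]C[CH:3]=[CH:5]1` with `[CH2:9]=[CH:4]C(=O)OC`, how high is the barrier of one and the same saddle point when several levels of theory are asked?

The bonds change in a ring of six reacting atoms at the saddle point: C1, C8, C5, C3, C9 and C4. Four of them belong to the diene `C[C:8]1=[CH:1]C[CH:3]=[CH:5]1`, a five-membered carbocycle whose methyl group stands on C8. The other two, C4 and C9, are the alkene carbons of `COC(=O)[CH:4]=[CH2:9]`; C4 bears the methyl ester group and C9 is the methylene end. Two bonds form: C1-C4 is a new bond, and C3-C9 is a new bond. Within the diene, C1-C8 drops to a single bond and C5-C3 drops to a single bond, while C8-C5 rises to a double bond. In the alkene, C4-C9 drops to a single bond. The result is the bicyclic ester `COC(=O)[C@@H:4]1[C@H:1]2C[C@H:3]([CH:5]=[C:8]2C)[CH2:9]1`, in which C1 and C3 are the bridgeheads, joined through the methylene carbon that was already in the diene ring. The written equation is `C[C:8]1=[CH:1]C[CH:3]=[CH:5]1.COC(=O)[CH:4]=[CH2:9]>>COC(=O)[C@@H:4]1[C@H:1]2C[C@H:3]([CH:5]=[C:8]2C)[CH2:9]1`. The transition state has the endo shape, and the diene is s-cis, as its ring demands.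

Now the energies, and with them a convention: the level is B3LYP-D3(BJ)/def2-SVP in the gas phase and the energies are given in electronic energy, unless something else is named; a barrier is counted from the separated molecules. The saddle point and the minima on both sides were optimised at that level only; every other level is a single point on those structures. Two things are open. What barrier does each of the other levels assign to this step? And how many kilocalories per mole separate each of them from the value at the geometry's own level?

The starting value, on the optimised structures themselves, is a 5.7 kcal/mol barrier in electronic energy above the separated molecules at B3LYP-D3(BJ)/def2-SVP in the gas phase. Leaving the dispersion term out and changing the basis set, the calculation finds a 16.1 kcal/mol barrier in electronic energy above the separated molecules at B3LYP/6-31G(d)//B3LYP-D3(BJ)/def2-SVP in the gas phase. With the dispersion term back in place, the single points yield a 5.3 kcal/mol barrier in electronic energy above the separated molecules at B3LYP-D3(BJ)/6-31G(d)//B3LYP-D3(BJ)/def2-SVP in the gas phase. The next name in the row brings a 7.4 kcal/mol barrier in electronic energy above the separated molecules at M06-2X/6-31G(d)//B3LYP-D3(BJ)/def2-SVP in the gas phase. The final entry of the series is an 11.9 kcal/mol barrier in electronic energy above the separated molecules at ωB97X-D/6-311+G(d,p)//B3LYP-D3(BJ)/def2-SVP in the gas phase.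

The reaction energies are taken in the same order. At the geometry's own level the addition has a -29.6 kcal/mol reaction energy in electronic energy between the separate, relaxed molecules of the two sides at B3LYP-D3(BJ)/def2-SVP in the gas phase. Next comes a -20.5 kcal/mol reaction energy in electronic energy between the separate, relaxed molecules of the two sides at B3LYP/6-31G(d)//B3LYP-D3(BJ)/def2-SVP in the gas phase. Then there is a -30.0 kcal/mol reaction energy in electronic energy between the separate, relaxed molecules of the two sides at B3LYP-D3(BJ)/6-31G(d)//B3LYP-D3(BJ)/def2-SVP in the gas phase. The fourth value is a -35.2 kcal/mol reaction energy in electronic energy between the separate, relaxed molecules of the two sides at M06-2X/6-31G(d)//B3LYP-D3(BJ)/def2-SVP in the gas phase, and the fifth is a -31.6 kcal/mol reaction energy in electronic energy between the separate, relaxed molecules of the two sides at ωB97X-D/6-311+G(d,p)//B3LYP-D3(BJ)/def2-SVP in the gas phase.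

There remain the shifts of the barrier against the geometry's own level, again in that order. In electronic energy in the gas phase, the change from B3LYP-D3(BJ)/def2-SVP to B3LYP/6-31G(d)//B3LYP-D3(BJ)/def2-SVP raises the barrier, counted from the separated molecules, by 10.4 kcal/mol. In electronic energy in the gas phase, the change from B3LYP-D3(BJ)/def2-SVP to B3LYP-D3(BJ)/6-31G(d)//B3LYP-D3(BJ)/def2-SVP moves the barrier, counted from the separated molecules, by 0.4 kcal/mol, which counts as about the same. In electronic energy in the gas phase, the change from B3LYP-D3(BJ)/def2-SVP to M06-2X/6-31G(d)//B3LYP-D3(BJ)/def2-SVP raises the barrier, counted from the separated molecules, by 1.7 kcal/mol. In electronic energy in the gas phase, the change from B3LYP-D3(BJ)/def2-SVP to ωB97X-D/6-311+G(d,p)//B3LYP-D3(BJ)/def2-SVP raises the barrier, counted from the separated molecules, by 6.2 kcal/mol.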